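How much of this step can I work out from the drawing alone, and how close would that come to the calculation?

Let us begin with what the forecaster could see, and what not. It had the two structures, the bonds that change, the level and the medium, and it had no number from the calculation. You stand in the same place now, in front of this drawing: `C[C:2](=O)[O:8]/[CH:5]=[N:3]/c1ccoc1>>C[C:2](=O)[N:3](c1ccoc1)[CH:5]=[O:8]`.

As drawn, from left to right, this step is a Mumm rearrangement.

Read the drawing slowly. On the left, the acetyl carbon C2 is bonded to O8, O8 is bonded to C5, and C5 is joined by a double bond to N3, which carries the furan ring. On the right, N3 carries three groups: the acetyl carbon C2, the formyl carbon C5 and the same furan ring. O8 is now bonded to C5 alone. Between the two sides, N3-C2 forms and O8-C2 breaks in the same step. C5-O8 rises to a double bond, and C5-N3 drops to a single bond. The acetyl group has moved from oxygen to nitrogen.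

From these structures the forecaster reasoned that N3 would attack C2 with its lone pair while O8-C2 gave way. It expected the furyl ring to dampen that lone pair somewhat. The forecaster judged the acetyl carbonyl a reasonably electrophilic partner. The forecaster expected the leaving side to be well stabilized as O8 turned into a carbonyl oxygen. All of this should pass through a cyclic arrangement of N3, C2, O8 and C5. The forecaster thought that arrangement would be the main cost of the transition state. From that cost the forecaster reasoned its way to one figure for the barrier.

Then came the shape of the saddle point. The forecaster expected the product to lie well below the reactant, and it thought this would pull the transition state somewhat toward the reactant side. Yet it reasoned that C2 would have to become nearly tetrahedral with both partners at comparable distance. So the forecaster concluded that the transition state would be central. It expected N3-C2 to be stretched well beyond its final length, and it expected O8-C2 to be lengthened to the same value.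

Now let us walk the path with the calculation beside us. For the energies, the level is ωB97M-V/def2-TZVP//B3LYP-D3(BJ)/def2-SVP in the gas phase and the energies are given in electronic energy, unless something else is named; a barrier is counted from the reactant at its lowest located minimum. For the climb from the reactant, the calculation finds a barrier in electronic energy above the reactant at its lowest located minimum at ωB97M-V/def2-TZVP//B3LYP-D3(BJ)/def2-SVP in the gas phase that comes to 20.9 kcal/mol. The blind forecast of 28.0 kcal/mol for the barrier in electronic energy above the reactant at its lowest located minimum at ωB97M-V/def2-TZVP//B3LYP-D3(BJ)/def2-SVP in the gas phase lies 7.1 kcal/mol over the calculated value.

Between the two sides of the step stands a reaction energy in electronic energy between the separate, relaxed molecules of the two sides at ωB97M-V/def2-TZVP//B3LYP-D3(BJ)/def2-SVP in the gas phase that comes to -16.6 kcal/mol.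

Next comes the geometry, one bond at a time. Take the bond that forms: the path ends on an N3-C2 distance of 1.43 Å at the product end of the path, and the optimised saddle point has an N3-C2 distance of 1.93 Å at the transition state. The forecast of 1.85 Å for N3-C2 is 0.08 Å shorter than the calculated value and counts as a hit.

Now take the bond that breaks: the path starts from an O8-C2 distance of 1.40 Å at the reactant end of the path, and the saddle point has an O8-C2 distance of 1.83 Å at the transition state. The forecast of 1.85 Å for O8-C2 is 0.02 Å longer than the calculated value and counts as a hit.

What motion carries the molecule over the top? The saddle point has a single imaginary frequency of 353i cm-1. Of the stretching of the two forming and breaking bonds in the imaginary mode, N3-C2 makes up 36%, and of the stretching of the two forming and breaking bonds in the imaginary mode, O8-C2 makes up 64%.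

Let us follow the atoms of the moving group through the electrons as well, and one convention comes in here: charges are IAO charges and bond orders are Wiberg bond orders in the IAO basis, at B3LYP-D3(BJ)/def2-SVP. The oxygen runs from O8 with a charge of -0.31 e at the reactant end of the path to O8 with a charge of -0.42 e at the transition state. The acetyl carbon runs from C2 with a charge of 0.53 e at the reactant end of the path to C2 with a charge of 0.51 e at the transition state. The nitrogen runs from N3 with a charge of -0.31 e at the reactant end of the path to N3 with a charge of -0.27 e at the transition state.

How far has each bond come at the top? The two bonds of the transfer carry an N3-C2 bond order of 0.40 and an O8-C2 bond order of 0.42. The two bonds to C5 carry a C5-O8 bond order of 1.37 and a C5-N3 bond order of 1.51. Measured along the whole change, N3-C2 stands at 38% of its change in bond order, and O8-C2 stands at 56% of its change in bond order. On average the two forming and breaking bonds stand at 47% of their change in bond order, and the saddle point has a synchronicity of 0.80 at the transition state. The blind forecast that the transition state would be central holds: the saddle point is central.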